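`CN(C)C(=O)[C:2]1([N+:6](=[O:5])[O-:4])CCCC[CH2:3]1`

H3-O4, H3-C3 and C2-N6 are the bonds to settle in `CN(C)C(=O)[C:2]1([N+:6](=[O:5])[O-:4])CCCC[CH2:3]1>>CN(C)C(=O)[C:2]1=[CH:3]CCCC1.[N:6](=[O:5])[OH:4]`. As drawn, from left to right, this step is a five-centre loss of nitrous acid from a nitroalkane. The reactant, `CN(C)C(=O)[C:2]1([N+:6](=[O:5])[O-:4])CCCC[CH2:3]1`, is a cyclohexane with a nitro group and a dimethylamide group on the same ring carbon. Two molecules stand on the product side. One is `CN(C)C(=O)[C:2]1=[CH:3]CCCC1`, a cyclohexene with the dimethylamide group on one carbon of its double bond. The other is `[O:5]=[N:6][OH:4]`, nitrous acid. In the reactant, C2 is the ring carbon that holds the nitro and dimethylamide groups, and it has no hydrogen of its own. C3 is the ring methylene carbon next to it, and H3 is one of its two hydrogens. N6 is the nitro nitrogen, drawn with a formal positive charge. O4 is the nitro oxygen drawn with the formal negative charge, and O5 is the oxygen drawn double-bonded to N6. On the product side, H3-O4 is the new bond, and H3-C3 and C2-N6 are gone. C3-C2 rises to a double bond, which leaves C3 with one hydrogen and C2 with none. The nitrogen and oxygen atoms of the nitrous acid carry no formal charge as drawn, and O4 now bears the former H3.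

The class is one in which one molecule becomes two; for both reaction energies the reactant side's energy is taken off the product side's: a difference between the separate, relaxed molecules of the two sides; energies, geometries and harmonic frequencies alike come from B3LYP-D3(BJ)/def2-SVP, gas phase. This step's reaction energy is 23.8 kcal/mol in electronic energy and 19.3 kcal/mol with zero-point energy: a correction of -4.5 kcal/mol. The correction is a change in zero-point energy, the energy that every vibration keeps even at absolute zero: where one molecule splits, some of its vibrations turn into translation and rotation of the two parts, which takes from the product side's zero-point energy. Whatever the class, over 8,900 computed steps in which one molecule becomes two, the largest with 27 non-hydrogen atoms, the corrections have -3.7 kcal/mol as their median, and four in five of them lie from -5.0 kcal/mol to -2.4 kcal/mol; where no class is known, the rule by the count of molecules serves: take 3.7 kcal/mol off the electronic reaction energy and keep a margin of 1.3 kcal/mol. The 94 steps counted for this class have their median correction at -4.4 kcal/mol, and four in five of the corrections lie between -4.7 kcal/mol and -3.8 kcal/mol; this step's own correction lies inside that range. Knowing the class sharpens the estimate: take 4.4 kcal/mol off the electronic reaction energy of a further step to reach the one with zero-point energy, margin 0.6 kcal/mol, and at least four in five of the counted corrections lie that near the median; neither margin says how accurate a reaction energy is at this level: each measures the spread of the correction. The rule by the count of molecules, worked on this step, gives 20.1 kcal/mol where the calculation has 19.3 kcal/mol: 0.8 kcal/mol apart, inside that rule's margin of 1.3 kcal/mol. The class's rule, worked likewise: 23.8 kcal/mol less 4.4 kcal/mol gives 19.4 kcal/mol, and that lies 0.1 kcal/mol from the computed 19.3 kcal/mol, inside the class's margin of 0.6 kcal/mol; here the class's rule comes nearer.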